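The bonds to be broken in `COC(=O)[C:9]1=[C:7](C=O)[CH2:4][N:8]=[N:5][CH2:3]1>>COC(=O)[C:9]([C:7](C=O)=[CH2:4])=[CH2:3].[N:8]#[N:5]` are C4-N8 and C3-N5; no new pair of atoms becomes bonded, and C4-C7, C9-C3, N5-N8 and C7-C9 are pairs already joined that change their bond order.

The step drawn here, read from left to right, is a retro-Diels-Alder loss of dinitrogen from a 3,6-dihydropyridazine to a diene.

What is the reactant? The reactant `COC(=O)[C:9]1=[C:7](C=O)[CH2:4][N:8]=[N:5][CH2:3]1` is a six-membered ring of C9, C7, C4, N8, N5 and C3. The ring holds two double bonds, one between N5 and N8 and one between C7 and C9.

How are the ring atoms linked? C3 joins N5 to C9, and C4 joins N8 to C7. Each of these two carbons is a methylene group, with two hydrogens and no other substituent. N5 and N8 carry no substituent at all.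

What sits on the remaining ring atoms? C9 bears a methyl ester group, attached through its carbonyl carbon. C7 bears a formyl group. The two halves of the ring differ in these two groups alone.

What becomes of each bond? C4-N8 breaks, and C3-N5 breaks, so the ring opens at two places and N5 and N8 leave as one molecule. N5-N8 becomes a triple bond. C4-C7 rises to a double bond, C9-C3 rises to a double bond, and C7-C9 drops to a single bond.

What is new on the product side? The new species are dinitrogen `N#N` and the open-chain diene `[CH2:4]=[C:7](C=O)[C:9](=[CH2:3])C(=O)OC`, whose methylene ends C3 and C4 now bear no nitrogen.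

Gas phase, electronic energies, barriers from the reactant at its lowest located minimum; the geometries come from B3LYP-D3(BJ)/def2-SVP.

14.8 kcal/mol at B3LYP/def2-SVP, 14.2 kcal/mol at B3LYP-D3(BJ)/def2-SVP: this step's barrier moves by -0.6 kcal/mol between the two.

That move has a median of -0.2 kcal/mol in its class (326 steps computed alike) and runs from -0.8 kcal/mol to +0.4 kcal/mol in eight of ten: this step lies inside that span.

The class's median move, -0.2 kcal/mol, is small: what counts on a next step of this class computed alike is the allowance: the barrier at B3LYP/def2-SVP with the median added came within 0.6 kcal/mol of the barrier at B3LYP-D3(BJ)/def2-SVP in eight of ten or more of these steps.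

For this step too the sum came within the allowance: 14.6 kcal/mol, 0.4 kcal/mol from its barrier at B3LYP-D3(BJ)/def2-SVP.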